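`CCO[C@@H:9]1[C:1](=O)[CH:6]=[C:7]1OC>>CCO/[CH:9]=[C:7](/OC)[CH:6]=[C:1]=O`

`CO[C:7]1=[CH:6][C:1](=O)[C@@H:9]1CC#N>>CO/[C:7]([CH:6]=[C:1]=O)=[CH:9]/CC#N`

Taken from left to right as drawn, the one reaction is an electrocyclic ring opening of a cyclobutenone to a vinylketene and so is the other.

The one change between the two structures is the group on C9: the ethoxy member carries an ethoxy group there, the cyanomethyl member a cyanomethyl group. On the left-hand side of each reaction stands a four-membered ring of C1, C6, C7 and C9. C1 is the ketone carbon, C6 and C7 share the ring double bond, and C7 bears the methoxy group. On the right-hand side stands an open chain running C9, C7, C6, C1, with the oxygen on C1 at its end. The bond changes are the same in both members. C1-C9 breaks, and the ring is gone. C6-C7 drops to a single bond. C7-C9 rises to a double bond. C1-C6 also rises to a double bond, which gives C1 two double bonds, one to C6 and one to its oxygen. The changed group sits on C9 on both sides: on an atom whose bonds change, one end of C1-C9 on the left and of the C7-C9 double bond on the right. In the ethoxy member its oxygen is bonded directly to C9. In the cyanomethyl member a methylene carbon is bonded to C9, and the cyano group is attached to that methylene carbon.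

What is compared throughout is the reaction energy at B3LYP-D3(BJ)/def2-SVP in the gas phase; the structures of reactants and products were optimised once, at B3LYP-D3(BJ)/def2-SVP, and their harmonic frequencies come from that level too; a reaction energy is, for both members, the difference between the reactant and the product, each at its lowest located minimum, left-hand side subtracted from right-hand side; which member has the lower, that is the more negative, reaction energy is said only for differences above 1.0 kcal/mol; free energy is meant at 298.15 K, with each molecule as an ideal gas at 1 atm.

The ethoxy member has a reaction energy of 0.3 kcal/mol in electronic energy, the cyanomethyl member one of 2.2 kcal/mol: the ethoxy member is lower in reaction energy by 1.9 kcal/mol.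

For the reaction energy in free energy the calculation returns -1.3 kcal/mol for the ethoxy member and -0.1 kcal/mol for the cyanomethyl member; the ethoxy member's reaction energy is the lower of the two, by 1.2 kcal/mol.

Subtracting the ethoxy member's reaction energy from the cyanomethyl member's gives the energy of a formal exchange: the cyanomethyl member's reaction forwards, the ethoxy member's backwards.

The shifts from electronic energy to free energy are -1.6 kcal/mol (the ethoxy member) and -2.3 kcal/mol (the cyanomethyl member); the difference between the two changes by 0.7 kcal/mol, from +1.9 kcal/mol to +1.2 kcal/mol.

For this class the count runs over 275 pairs, which draw on 256 reactions: this change of the kind of energy shifts a reaction energy by 2.0 kcal/mol and the difference within a pair by 0.5 kcal/mol, median sizes; in eight pairs out of ten the difference changes by at most 1.0 kcal/mol; a lower member can be named in electronic energy in 198 pairs: in free energy the same member is lower in 188, the other in none, and the call is too close in 10; that count includes this pair.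

Given a further pair from this class, the difference in free energy can be put equal to the one in electronic energy, a rule that is off by 1.0 kcal/mol or less eight times out of ten; of the 198 ranked pairs the ranking survives in 188; the 0.5 kcal/mol of a difference compares with 2.0 kcal/mol for a reaction energy on its own: at least double; whether the harmonic treatment is right in itself, these counts do not say.

For this pair the rule is off by 0.7 kcal/mol, a miss within the 1.0 kcal/mol that covers eight pairs in ten; and the ethoxy member keeps the lower reaction energy from electronic energy to free energy.

How often such an estimate holds was counted on some computed cases of the class; for further cases it may hold less often.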